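Read the bonds to be made and broken off this drawing, atom label by atom label: `FC[C:3]#[CH:9].Cl[B:6](Cl)[Cl:4]>>FC/[C:3](=[CH:9]/[Cl:4])[B:6](Cl)Cl`. The step drawn here, read from left to right, is a haloboration of an alkyne, boron and the halogen adding to one side over four centres. Which bonds are they? C3-B6 and C9-Cl4 are the two new ones, and B6-Cl4 breaks. What are you looking at on the left? One molecule is a terminal alkyne with its triple bond between C3 and C9. The other is boron trichloride, in which Cl4 is one of the three chlorines on B6. And on the right? You have one molecule, an alkene, with C3-C9 as its double bond. Which carbon takes which atom? B6 ends up on C3, the carbon that carries the fluoromethyl group, and the boron end of the product is a dichloroboryl group. Cl4 ends up on C9, the terminal carbon, which carries the hydrogen. The product is therefore a chloroalkene with boron on its inner carbon.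

Both reaction energies are differences between the separate, relaxed molecules of the two sides, product side less reactant side; everything here is at B3LYP-D3(BJ)/def2-SVP in the gas phase, the geometries and harmonic frequencies too; the class is one in which two molecules become one. This step's reaction energy is -23.3 kcal/mol in electronic energy and -20.3 kcal/mol with zero-point energy: a correction of +3.0 kcal/mol. Every vibration keeps some energy even at absolute zero, its zero-point energy; where two molecules join, part of their translation and rotation turns into new vibrations, which add to the product side's zero-point energy. Over 22,029 computed steps of every class in which two molecules become one (up to 28 non-hydrogen atoms), around a median of +4.5 kcal/mol, four in five of the corrections lie from +3.4 kcal/mol to +5.6 kcal/mol; where no class is known, add 4.5 kcal/mol to the electronic reaction energy and keep a margin of 1.1 kcal/mol. That count is mostly of cycloadditions, though, and a whole class of any kind can lie outside its margin. Within the class, over 62 counted steps, the correction has its median at +2.7 kcal/mol; +2.4 kcal/mol to +3.1 kcal/mol holds four of five; the step told here stands inside that range. On a further step of the class the estimate of the reaction energy with zero-point energy is its electronic reaction energy plus 2.7 kcal/mol, give or take 0.4 kcal/mol, as far as that range reaches from the median; neither margin says how accurate a reaction energy is at this level: each measures the spread of the correction. For this step the count of molecules alone leads to -18.8 kcal/mol, the calculation to -20.3 kcal/mol: a gap of 1.5 kcal/mol, outside the count's margin of 1.1 kcal/mol. By the class's median, -23.3 kcal/mol plus 2.7 kcal/mol, the estimate for this step is -20.6 kcal/mol: a gap of 0.3 kcal/mol to the computed -20.3 kcal/mol, inside the class's margin of 0.4 kcal/mol; the nearer estimate is the class's.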